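Student: When people quote "the barrier" of this ring closure, which number do they mean?

Tutor: Let us start with the bonds that are made and broken, as the drawing has them: `F/[C:1]([CH+][CH:9]=[CH2:8])=[CH:4]\F>>F[C:1]1=C[CH+:9][CH2:8][C@@H:4]1F`. C8-C4 forms. That new bond joins the methylene end C8 to C4, a carbon that carries fluorine. C1-C4 drops to a single bond. C8-C9 drops to a single bond. No bond breaks outright and no atom leaves, and both fluorines stay where they were, on C1 and on C4. On the left of the arrow, the formal positive charge stands on the unlabelled carbon between C1 and C9. On the right, it stands on C9, and the unlabelled carbon is double-bonded to C1. The drawn product holds a five-membered ring.

The step drawn here, read from left to right, is a 4 pi electrocyclic ring closure of a pentadienyl cation.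

So what is open? How high does the saddle point between these two structures stand above the open cation? Does that height stay put once zero-point energy enters? Where does it stand in enthalpy, and where in free energy? Do the treatment of low modes and the standard state move it? And where does the closed ring lie relative to the open cation?

A barrier quoted alone answers none of these questions. We begin by fixing the convention: the level is ωB97M-V/def2-TZVP//B3LYP-D3(BJ)/def2-SVP in the gas phase and the energies are given in electronic energy, unless something else is named; a barrier is counted from the reactant at its lowest located minimum.

For the passage from the open cation to the saddle point, the calculation gives a barrier in electronic energy above the reactant at its lowest located minimum at ωB97M-V/def2-TZVP//B3LYP-D3(BJ)/def2-SVP in the gas phase that comes to 11.1 kcal/mol. Zero-point energy is the next term, and with it the step has a barrier in electronic energy with zero-point energy above the reactant at its lowest located minimum at ωB97M-V/def2-TZVP//B3LYP-D3(BJ)/def2-SVP in the gas phase that comes to 10.8 kcal/mol.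

Next, the step shows a barrier in enthalpy above the reactant at its lowest located minimum at ωB97M-V/def2-TZVP//B3LYP-D3(BJ)/def2-SVP in the gas phase that comes to 10.0 kcal/mol. Put as a shift, going from electronic energy to enthalpy at B3LYP-D3(BJ)/def2-SVP in the gas phase lowers the barrier, counted from the reactant at its lowest located minimum, by 1.1 kcal/mol.

Then comes the quantity that most people have in mind. The free energy of activation is the gap in Gibbs free energy between the saddle point and the reactant, the enthalpy of activation minus temperature times the entropy of activation. For this ring closure the calculation reports a barrier in free energy (harmonic, 1 atm) above the reactant at its lowest located minimum at ωB97M-V/def2-TZVP//B3LYP-D3(BJ)/def2-SVP in the gas phase that comes to 11.7 kcal/mol.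

Two choices remain, and each belongs to whoever quotes the number. The first is the treatment of low modes, and there the step has a barrier in free energy (low modes after Grimme, 1 atm) above the reactant at its lowest located minimum at ωB97M-V/def2-TZVP//B3LYP-D3(BJ)/def2-SVP in the gas phase that comes to 11.6 kcal/mol. The second is the standard state. With harmonic modes, the computed value is a barrier in free energy (harmonic, 1 M) above the reactant at its lowest located minimum at ωB97M-V/def2-TZVP//B3LYP-D3(BJ)/def2-SVP in the gas phase that comes to 11.7 kcal/mol. With both choices made together, the step has a barrier in free energy (low modes after Grimme, 1 M) above the reactant at its lowest located minimum at ωB97M-V/def2-TZVP//B3LYP-D3(BJ)/def2-SVP in the gas phase that comes to 11.6 kcal/mol.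

That leaves where the step leads, the closed ring on the other side of the saddle point. The step ends with a reaction energy of -27.3 kcal/mol in electronic energy between the minima at the two ends of the path at ωB97M-V/def2-TZVP//B3LYP-D3(BJ)/def2-SVP in the gas phase. The same step shows a reaction energy of -21.3 kcal/mol in electronic energy between the minima at the two ends of the path at B3LYP-D3(BJ)/def2-SVP in the gas phase.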